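`C[C:3]#[N+:8][O-:9].C[C:6](c1ncco1)=[O:5]`

The bonds of this step change in a ring of five reacting atoms at the saddle point: C3, N8, O9, C6 and O5. The reaction as drawn is `C[C:3]#[N+:8][O-:9].C[C:6](c1ncco1)=[O:5]>>C[C:3]1=[N:8][O:9][C@@:6](C)(c2ncco2)[O:5]1`. On the left stand two separate molecules. One is the nitrile oxide `C[C:3]#[N+:8][O-:9]`, a chain of three reacting atoms: C3 carries a methyl group and a triple bond to N8, N8 carries the formal plus charge, and O9 at the other end carries the formal minus charge. The other is the ketone `C[C:6](=[O:5])c1ncco1`, whose carbonyl group is made of C6 and O5. On the right stands one molecule with no formal charges, `CC1=NO[C@@](C)(c2ncco2)O1`. As drawn, from left to right, this step is a 1,3-dipolar cycloaddition of a nitrile oxide to a carbonyl group.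

Reading the drawing atom by atom, two bonds form. C3-O5 closes between the carbon of the nitrile oxide and the carbonyl oxygen. O9-C6 closes between the oxygen of the nitrile oxide and the carbonyl carbon. O5-C6 drops to a single bond. C3-N8 is drawn as a triple bond on the left and as a double bond on the right. N8 and O9 remain linked, and the new ring runs C3, N8, O9, C6, O5 and back to C3. No atom leaves: everything in the two starting molecules is found again in the product.

Now the groups at the reacting atoms. C3 bears a methyl group on both sides of the arrow, and that is its one substituent. N8 and O9 bear no substituent at all. C6 bears two groups: a methyl group and an oxazole ring. The oxazole is joined to C6 through its ring carbon that lies between the ring nitrogen and the ring oxygen, so both of these ring atoms stand two bonds from C6. The bonding inside the oxazole ring is drawn alike on both sides. In the product, C6 carries four different neighbours, O5, O9, the methyl group and the oxazole ring, and the drawing gives it one definite configuration.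

Counted from the complex of the two partners, the energies are electronic, at B3LYP-D3(BJ)/def2-SVP in the gas phase; how far a bond has come is measured by the share made of its change in Wiberg bond order from end to end of the path. The step has a barrier of 17.9 kcal/mol and a reaction energy of -20.8 kcal/mol. At the saddle point C3-O5 measures 1.92 Å (bond order 0.34) and O9-C6 measures 2.18 Å (bond order 0.26). On the mean the two forming bonds have come 30% of their way at the saddle point; the 72 steps of its class computed alike show a median of 30%, eight of ten between 27% and 31%: this step lies at that median. These steps split at their median reaction energy, -27.9 kcal/mol: the more downhill half has its saddle points at a median of 29%, the other half at 30%: within a point of each other: in this class the two halves do not part; this step is of the less downhill half. Its class beside two others computed alike, in the order of their median reaction energies; each gives that median and the median of how far the bonds have come at the saddle points: 37 steps of the kind a 1,3-dipolar cycloaddition of a nitrile ylide to a nitrile: -58.2 kcal/mol, 23%; this step's own class, 72 steps: -27.9 kcal/mol, 30%; 421 steps of the kind an azide-tetrazole ring closure: +1.0 kcal/mol, 36%. Within 3 points of the median of this step's class: there lie eight of ten or more of its steps, and so much a next step of the class has to allow for. This step's reaction energy is better taken from ωB97M-V/def2-TZVP, which on the same geometries gives -31.4 kcal/mol. At ωB97M-V/def2-TZVP the median reaction energy for this step's class would be about -38 kcal/mol in place of -27.9 kcal/mol. At ωB97M-V/def2-TZVP the median reaction energy for the azide-tetrazole ring closure would be about -5 kcal/mol in place of +1.0 kcal/mol, so over half of the steps counted for it are downhill, not uphill.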